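Question: how high is the barrier of the step `CC[N+:1](=[CH2:2])[O-:9].C[CH:3]=[CH2:7]>>CC[N:1]1[CH2:2][CH2:7][C@H:3](C)[O:9]1` at each level of theory available, and what reaction energy goes with each barrier?

Answer: C2-C7 and O9-C3 are the two bonds to be made, and as drawn no bond is broken outright. C2-N1 drops to a single bond, and C7-C3 drops to a single bond. In the reactant N1 carries the positive formal charge and O9 the negative one; in the product both atoms are neutral. C7 is the methylene end of the alkene and C3 bears the methyl group, so O9 ends up on the methyl-bearing carbon. The product ring runs through N1, C2, C7, C3 and O9, five atoms in all, with the ethyl group on N1 and the methyl group on C3.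

As drawn, from left to right, this step is a 1,3-dipolar cycloaddition of a nitrone to an alkene.

The saddle point of this step is endo, and there the reacting atoms form a ring of five atoms. It and the minima on both sides were optimised at B3LYP-D3(BJ)/def2-SVP; each other level is a single point on those geometries. What barrier does the geometry's own level give, and what do the two other levels give for the same structures?

The setting, unless another is named: electronic energy, B3LYP-D3(BJ)/def2-SVP, the gas phase, with a barrier measured from the separated molecules.

For the geometry's own level, the calculation gives a 9.2 kcal/mol barrier above the separated molecules, in electronic energy at B3LYP-D3(BJ)/def2-SVP in the gas phase. The whole step comes with a reaction energy that comes to -31.7 kcal/mol between the separate, relaxed molecules of the two sides, in electronic energy at B3LYP-D3(BJ)/def2-SVP in the gas phase.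

The next level differs from the geometry's own in its basis set alone. What value does the barrier take there? This single point yields a 13.7 kcal/mol barrier above the separated molecules, in electronic energy at B3LYP-D3(BJ)/def2-TZVP//B3LYP-D3(BJ)/def2-SVP in the gas phase. From B3LYP-D3(BJ)/def2-SVP to B3LYP-D3(BJ)/def2-TZVP//B3LYP-D3(BJ)/def2-SVP the barrier, counted from the separated molecules, rises by 4.5 kcal/mol; both barriers are in electronic energy in the gas phase. For the whole step, the same level has a reaction energy that comes to -24.9 kcal/mol between the separate, relaxed molecules of the two sides, in electronic energy at B3LYP-D3(BJ)/def2-TZVP//B3LYP-D3(BJ)/def2-SVP in the gas phase.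

The remaining level differs from the geometry's own in both functional and basis set. Here the computed saddle point stands at a 15.2 kcal/mol barrier above the separated molecules, in electronic energy at B3LYP/6-31G(d)//B3LYP-D3(BJ)/def2-SVP in the gas phase. From B3LYP-D3(BJ)/def2-SVP to B3LYP/6-31G(d)//B3LYP-D3(BJ)/def2-SVP the barrier, counted from the separated molecules, rises by 6.0 kcal/mol; both barriers are in electronic energy in the gas phase. The two ends of the step, at this last single point, come with a reaction energy that comes to -28.4 kcal/mol between the separate, relaxed molecules of the two sides, in electronic energy at B3LYP/6-31G(d)//B3LYP-D3(BJ)/def2-SVP in the gas phase.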